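Here is the drawing to read from: `C[C:1](=[O:8])[C:4](c1cccnc1)=[C:10]=[O:2].C[C:5]#[C:6]C>>C[c:1]1[o:8][c:5](C)[c:6](C)[c:10](=[O:2])[c:4]1-c1cccnc1`. On the left-hand molecule, C1 carries a methyl group and a double bond to O8, and it is joined to C4. C4 carries a pyridine ring and is joined by a double bond to C10, the middle carbon of the ketene, which is capped by O2. On the alkyne, C5 and C6 each carry one methyl group. The step drawn here, read from left to right, is a [4+2] cycloaddition of an alpha-oxoketene with an alkyne to a 4H-pyran-4-one. Two bonds form, O8-C5 and C10-C6. The product has one new ring of six atoms, with the old ketene oxygen left outside it as a carbonyl, and the pyridine ring rides along as a substituent.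

From these structures the forecaster reasoned that the acyl group on C4 would make C10 a good acceptor. It thought the pyridine ring would help the same way. The alkyne should be the weak partner, since an unactivated alkyne would donate poorly and overlap poorly. The forecaster concluded that the barrier should stand clearly above that of an electron-rich alkene and still be within thermal reach. The forecaster reasoned that two pi bonds would give way to two sigma bonds. It thought that one of those pi bonds would belong to a high-energy ketene and that the new ring would add to the gain. The forecaster concluded that the step should run strongly downhill.

So how high is the climb? Unless something else is named, an energy here is an electronic energy at ωB97M-V/def2-TZVP on geometries from B3LYP-D3(BJ)/def2-SVP in the gas phase, and a barrier is counted from the complex of the two partners. The calculation finds a barrier of 26.7 kcal/mol in electronic energy above the complex of the two partners at ωB97M-V/def2-TZVP//B3LYP-D3(BJ)/def2-SVP in the gas phase. The blind forecast of 24.0 kcal/mol for the barrier in electronic energy above the complex of the two partners at ωB97M-V/def2-TZVP//B3LYP-D3(BJ)/def2-SVP in the gas phase lies 2.7 kcal/mol under the calculated value.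

Zero-point energy is the next correction, and with it the step shows a barrier of 26.8 kcal/mol in electronic energy with zero-point energy above the complex of the two partners at ωB97M-V/def2-TZVP//B3LYP-D3(BJ)/def2-SVP in the gas phase. Enthalpy comes in with a barrier of 25.7 kcal/mol in enthalpy above the complex of the two partners at ωB97M-V/def2-TZVP//B3LYP-D3(BJ)/def2-SVP in the gas phase. Free energy brings a barrier of 29.4 kcal/mol in free energy (harmonic, 1 atm) above the complex of the two partners at ωB97M-V/def2-TZVP//B3LYP-D3(BJ)/def2-SVP in the gas phase. The low-mode treatment after Grimme gives each vibration an entropy between that of a harmonic oscillator and that of a free rotor, the closer to the rotor the softer the vibration, and it leaves zero-point energy and enthalpy harmonic. With the low modes treated this way, the step shows a barrier of 28.4 kcal/mol in free energy (low modes after Grimme, 1 atm) above the complex of the two partners at ωB97M-V/def2-TZVP//B3LYP-D3(BJ)/def2-SVP in the gas phase. The final change is the standard state, and the harmonic route there gives a barrier of 29.4 kcal/mol in free energy (harmonic, 1 M) above the complex of the two partners at ωB97M-V/def2-TZVP//B3LYP-D3(BJ)/def2-SVP in the gas phase. The low-mode route on that standard state gives a barrier of 28.4 kcal/mol in free energy (low modes after Grimme, 1 M) above the complex of the two partners at ωB97M-V/def2-TZVP//B3LYP-D3(BJ)/def2-SVP in the gas phase.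

Now keep the geometries and change the method. The barrier in electronic energy above the complex of the two partners in the gas phase, always with the saddle point and the minima on both sides as optimised at B3LYP-D3(BJ)/def2-SVP, comes to 21.5 kcal/mol at B3LYP-D3(BJ)/def2-SVP, 23.1 kcal/mol at B3LYP-D3(BJ)/def2-TZVP, 19.5 kcal/mol at PBE0-D3(BJ)/def2-SVP and 26.7 kcal/mol at ωB97M-V/def2-TZVP. The basis set is the change in the first comparison: in electronic energy in the gas phase, the change from B3LYP-D3(BJ)/def2-SVP to B3LYP-D3(BJ)/def2-TZVP//B3LYP-D3(BJ)/def2-SVP raises the barrier, counted from the complex of the two partners, by 1.7 kcal/mol. The functional is the change in the second: in electronic energy in the gas phase, the change from B3LYP-D3(BJ)/def2-SVP to PBE0-D3(BJ)/def2-SVP//B3LYP-D3(BJ)/def2-SVP lowers the barrier, counted from the complex of the two partners, by 2.0 kcal/mol.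

Solvent comes last, with two solvents, each in two continuum models. Going from the gas phase to a conductor-like polarizable continuum model of toluene at B3LYP-D3(BJ)/def2-SVP, in electronic energy, moves the barrier, counted from the complex of the two partners, by 0.5 kcal/mol, which counts as about the same, and going from the gas phase to the SMD (solvation model based on density) continuum model of toluene at B3LYP-D3(BJ)/def2-SVP, in electronic energy, moves the barrier, counted from the complex of the two partners, by 0.8 kcal/mol, which counts as about the same. For the other solvent, going from the gas phase to a conductor-like polarizable continuum model of acetonitrile at B3LYP-D3(BJ)/def2-SVP, in electronic energy, moves the barrier, counted from the complex of the two partners, by 0.8 kcal/mol, which counts as about the same, and going from the gas phase to the SMD (solvation model based on density) continuum model of acetonitrile at B3LYP-D3(BJ)/def2-SVP, in electronic energy, moves the barrier, counted from the complex of the two partners, by 0.8 kcal/mol, which counts as about the same.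

The path ends with a reaction energy in electronic energy between the minima at the two ends of the path at B3LYP-D3(BJ)/def2-SVP in the gas phase that comes to -56.5 kcal/mol. The calculation also has a reaction energy in electronic energy between the minima at the two ends of the path at ωB97M-V/def2-TZVP//B3LYP-D3(BJ)/def2-SVP in the gas phase that comes to -52.5 kcal/mol. The blind forecast of -60.0 kcal/mol for the reaction energy in electronic energy between the minima at the two ends of the path at ωB97M-V/def2-TZVP//B3LYP-D3(BJ)/def2-SVP in the gas phase lies 7.5 kcal/mol under the calculated value.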